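Start with what hangs on the reacting atoms as drawn: `CN(C)/[CH:5]=[CH:3]/COC/[CH:9]=[CH:7]/[CH:8]=[CH2:6]>>CN(C)[C@@H:5]1[CH2:6][CH:8]=[CH:7][C@@H:9]2COC[C@H:3]21`. As drawn, from left to right, this step is an intramolecular Diels-Alder reaction. Note to self, go atom by atom along the chain. C5 carries the dimethylamino group, attached through its nitrogen, plus one hydrogen, and it is double-bonded to C3. C3 carries one hydrogen and the start of the tether. That tether runs from C3 through a methylene, the ether oxygen and a second methylene to C9, three atoms in all, so everything sits in one open chain. C9 carries one hydrogen and the other end of the tether, and it is double-bonded to C7. C7 and C8 each bear one hydrogen and are joined by a single bond as drawn. C8 is double-bonded to C6, the methylene end of the chain. The four-carbon diene runs C9, C7, C8, C6; the two-carbon alkene unit is C5 and C3.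

Two bonds form: C6-C5 joins the methylene end to the carbon with the amino group, and C9-C3 joins the two carbons that hold the tether. C5-C3 drops to a single bond. C6-C8 and C7-C9 each drop to a single bond, and C8-C7 rises to a double bond.

The product `CN(C)[C@@H:5]1[CH2:6][CH:8]=[CH:7][C@@H:9]2COC[C@H:3]21` has two new rings: a six-membered carbocycle with its one double bond at C8-C7, and a five-membered ring holding the oxygen, fused to the carbocycle along C9-C3. C5 now bears the dimethylamino group, one hydrogen, C6 and C3, and it is drawn as a stereocentre, like C3 and C9.

On geometries from B3LYP-D3(BJ)/def2-SVP throughout: electronic energies in the gas phase, with barriers from the reactant at its lowest located minimum. At B3LYP/def2-SVP this step's barrier is 30.6 kcal/mol, at B3LYP-D3(BJ)/def2-SVP 26.5 kcal/mol: a move by -4.1 kcal/mol. Among the 329 steps of its class computed alike the median move is -7.3 kcal/mol; between -9.0 kcal/mol and -4.6 kcal/mol lie eight of ten: this step lies over the upper end of that span. What to allow for on a next step of this class computed alike: 2.7 kcal/mol around the barrier at B3LYP/def2-SVP with the class's median added, as in eight of ten or more of these steps. Tried on this step: 23.3 kcal/mol expected, 26.5 kcal/mol found at B3LYP-D3(BJ)/def2-SVP: off by 3.2 kcal/mol, outside the allowance.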